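Look at what sits around the reacting atoms in `FC(F)(F)C[C:4]#[CH:2].C[S:9][OH:7]>>C[S@:9]([C:4](CC(F)(F)F)=[CH2:2])=[O:7]`. C2 is the end carbon of the triple bond and carries one hydrogen. C4, its neighbour, carries a methylene group, and that methylene bears the trifluoromethyl group. On the other molecule, S9 carries a methyl group and O7, and O7 carries H7.

Which bonds must change? C2-H7 forms, C4-S9 forms, and O7-H7 breaks. C2-C4 is drawn triple on the left and double on the right, and O7-S9 goes from single to double. So H7 passes from O7 to C2, and S9 ends up bonded to C4.

The step drawn here, read from left to right, is a syn addition of a sulfenic acid to an alkyne over five centres, giving the vinyl sulfoxide.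

The saddle point and the minima on both sides were optimised at B3LYP-D3(BJ)/def2-SVP, and every other level here is a single point on those geometries. Two questions are open for you. How high is the barrier, and how far does that number differ from level to level?

Unless something else is named, barriers are counted from the separated molecules and given in electronic energy, in the gas phase, at B3LYP-D3(BJ)/def2-SVP.

What does a change of level do to the barrier? Start with a new functional on the same basis set: going from B3LYP-D3(BJ)/def2-SVP to PBE0-D3(BJ)/def2-SVP//B3LYP-D3(BJ)/def2-SVP, in electronic energy in the gas phase, lowers the barrier, counted from the separated molecules, by 2.6 kcal/mol. With the basis set held, a second functional comes next: going from B3LYP-D3(BJ)/def2-SVP to ωB97X-D/def2-SVP//B3LYP-D3(BJ)/def2-SVP, in electronic energy in the gas phase, raises the barrier, counted from the separated molecules, by 4.9 kcal/mol. Keep that functional and change the basis set: going from B3LYP-D3(BJ)/def2-SVP to ωB97X-D/6-311+G(d,p)//B3LYP-D3(BJ)/def2-SVP, in electronic energy in the gas phase, raises the barrier, counted from the separated molecules, by 8.5 kcal/mol. The remaining level has a new functional and a new basis set: going from B3LYP-D3(BJ)/def2-SVP to M06-2X/6-31G(d)//B3LYP-D3(BJ)/def2-SVP, in electronic energy in the gas phase, raises the barrier, counted from the separated molecules, by 5.7 kcal/mol.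

So what are the barriers themselves? At the level of the geometry, the step has a 7.2 kcal/mol barrier above the separated molecules, in electronic energy at B3LYP-D3(BJ)/def2-SVP in the gas phase. Taking the levels in the same order, the calculation has a 4.6 kcal/mol barrier above the separated molecules, in electronic energy at PBE0-D3(BJ)/def2-SVP//B3LYP-D3(BJ)/def2-SVP in the gas phase. Next stands a 12.1 kcal/mol barrier above the separated molecules, in electronic energy at ωB97X-D/def2-SVP//B3LYP-D3(BJ)/def2-SVP in the gas phase. Then comes a 15.7 kcal/mol barrier above the separated molecules, in electronic energy at ωB97X-D/6-311+G(d,p)//B3LYP-D3(BJ)/def2-SVP in the gas phase. The remaining level gives a 12.9 kcal/mol barrier above the separated molecules, in electronic energy at M06-2X/6-31G(d)//B3LYP-D3(BJ)/def2-SVP in the gas phase.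

Now the reaction energies, in that order again. You start from a -28.4 kcal/mol reaction energy between the separate, relaxed molecules of the two sides, in electronic energy at B3LYP-D3(BJ)/def2-SVP in the gas phase. Next stands a -32.4 kcal/mol reaction energy between the separate, relaxed molecules of the two sides, in electronic energy at PBE0-D3(BJ)/def2-SVP//B3LYP-D3(BJ)/def2-SVP in the gas phase. Then comes a -26.9 kcal/mol reaction energy between the separate, relaxed molecules of the two sides, in electronic energy at ωB97X-D/def2-SVP//B3LYP-D3(BJ)/def2-SVP in the gas phase. After that you have a -24.4 kcal/mol reaction energy between the separate, relaxed molecules of the two sides, in electronic energy at ωB97X-D/6-311+G(d,p)//B3LYP-D3(BJ)/def2-SVP in the gas phase. The remaining level gives a -27.4 kcal/mol reaction energy between the separate, relaxed molecules of the two sides, in electronic energy at M06-2X/6-31G(d)//B3LYP-D3(BJ)/def2-SVP in the gas phase. Outside that comparison, ωB97M-V/def2-TZVP, which benchmarks usually find more accurate, gives this step a barrier of 12.9 kcal/mol and a reaction energy of -31.4 kcal/mol on the same geometries.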